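Let us take this step from the drawing: `CC(=O)[C:7](C)=[N+:2]=[N-:8].C[C:6]#[C:9]Br>>CC(=O)[C@:7]1(C)[N:2]=[N:8][C:6](C)=[C:9]1Br`. As drawn, from left to right, this step is a 1,3-dipolar cycloaddition of a diazo compound to an alkyne.

Which bonds have to be made, and which broken? Two bonds form, C7-C9 and N8-C6, and no bond in the drawing breaks outright. What happens to the bonds already there? C7-N2 drops to a single bond, and C9-C6 drops to a double bond. N2-N8 is drawn as a double bond on both sides of the arrow.

Now meet the two molecules. On the left you have the diazo compound `CC(=O)[C:7](C)=[N+:2]=[N-:8]`. Its reacting atoms run in a chain, C7, N2, N8, where N2 carries the formal positive charge and N8 the formal negative charge. C7 is the carbon of the diazo group, and it bears a methyl group and an acetyl group. The acetyl group takes no part in the bond changes as drawn. The partner is the alkyne `C[C:6]#[C:9]Br`, whose triple bond joins C6 and C9. C6 bears a methyl group, C9 a bromine atom.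

Which end meets which? You pair C7 with C9, the carbon with the bromine, and N8 with C6, the carbon with the methyl group. At the saddle point the reacting atoms C7, N2, N8, C6 and C9 form a ring of five atoms, and the acetyl carbonyl group there is s-trans to the C7-N2 bond.

And what do you hold at the end? The product `CC(=O)[C@:7]1(C)[N:2]=[N:8][C:6](C)=[C:9]1Br` is a five-membered ring with no formal charges. C7 now bears four different groups, with the configuration as drawn, and the new carbon-carbon double bond of the ring carries the methyl group and the bromine atom.

Geometries from B3LYP-D3(BJ)/def2-SVP; on them electronic energies in the gas phase, barriers from the separated molecules. This step's barrier is 13.3 kcal/mol at B3LYP-D3(BJ)/def2-SVP and 17.0 kcal/mol at ωB97M-V/def2-TZVP: it moves by +3.7 kcal/mol. Its class, 226 steps computed alike, has a median of +3.7 kcal/mol for that change, with eight of ten from +2.8 kcal/mol to +6.4 kcal/mol: this step lies inside that span. A next step of this class computed alike: its barrier at B3LYP-D3(BJ)/def2-SVP plus the class's median, give or take 2.7 kcal/mol, is what to expect at ωB97M-V/def2-TZVP: it held in eight of ten or more of these steps. For this step too the sum came within the allowance: 17.0 kcal/mol, 0.0 kcal/mol from its barrier at ωB97M-V/def2-TZVP.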